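On the left of `C/[N:6]=[CH:2]/[C:1](OC(F)(F)F)=[CH:8]\[O:7][C:3](C)=O>>C[N:6](/[CH:2]=[C:1](/OC(F)(F)F)[CH:8]=[O:7])[C:3](C)=O`, N6 bears a methyl group and stands doubly bonded to C2. C2 is joined to C1, which bears the trifluoromethoxy group and stands doubly bonded to C8. C8 carries O7, and O7 carries the acetyl group through its carbonyl carbon C3. On the right, C3 sits on N6, and C8 is an aldehyde carbon with O7 as its oxygen. N6-C3 forms and O7-C3 breaks; in the same step N6-C2 drops to a single bond, C2-C1 rises to a double bond, C1-C8 drops to a single bond and C8-O7 rises to a double bond.

The step drawn here, read from left to right, is a 1,5-shift of an acyl group from oxygen to nitrogen.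

The forecaster reasoned that the step should run downhill, because an amide at N6 and a genuine carbonyl group at C8 should outweigh the loss of the imine double bond. The forecaster pictured the nitrogen lone pair reaching the carbonyl carbon in a nearly planar ring. The forecaster judged the barrier by weighing an imine nitrogen of modest nucleophilicity against an ideal ring size.

Unless something else is named, an energy here is an electronic energy at ωB97M-V/def2-TZVP on geometries from B3LYP-D3(BJ)/def2-SVP in the gas phase, and a barrier is counted from the reactant at its lowest located minimum. The calculation finds a barrier of 14.7 kcal/mol in electronic energy above the reactant at its lowest located minimum at ωB97M-V/def2-TZVP//B3LYP-D3(BJ)/def2-SVP in the gas phase. The blind forecast of 27.0 kcal/mol for the barrier in electronic energy above the reactant at its lowest located minimum at ωB97M-V/def2-TZVP//B3LYP-D3(BJ)/def2-SVP in the gas phase came out 12.3 kcal/mol too high.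

A second starting point lies on the path itself. Counted from there, the path shows a barrier of 12.3 kcal/mol in electronic energy above the minimum at the reactant end of the path at ωB97M-V/def2-TZVP//B3LYP-D3(BJ)/def2-SVP in the gas phase.

The structures can stay fixed while the energy method changes. Keeping the structures of the saddle point and of the minima on both sides as B3LYP-D3(BJ)/def2-SVP gave them, the barrier in electronic energy above the reactant at its lowest located minimum in the gas phase is 11.8 kcal/mol at B3LYP-D3(BJ)/def2-SVP, 12.8 kcal/mol at B3LYP-D3(BJ)/6-31G(d), 13.3 kcal/mol at B3LYP-D3(BJ)/def2-TZVP, 12.7 kcal/mol at PBE0-D3(BJ)/def2-TZVP and 14.7 kcal/mol at ωB97M-V/def2-TZVP. Within one functional, in electronic energy in the gas phase, the change from B3LYP-D3(BJ)/def2-SVP to B3LYP-D3(BJ)/6-31G(d)//B3LYP-D3(BJ)/def2-SVP moves the barrier, counted from the reactant at its lowest located minimum, by 1.0 kcal/mol, which counts as about the same. Still within that functional, in electronic energy in the gas phase, the change from B3LYP-D3(BJ)/def2-SVP to B3LYP-D3(BJ)/def2-TZVP//B3LYP-D3(BJ)/def2-SVP raises the barrier, counted from the reactant at its lowest located minimum, by 1.5 kcal/mol. With a change of functional as well, in electronic energy in the gas phase, the change from B3LYP-D3(BJ)/def2-SVP to PBE0-D3(BJ)/def2-TZVP//B3LYP-D3(BJ)/def2-SVP moves the barrier, counted from the reactant at its lowest located minimum, by 0.9 kcal/mol, which counts as about the same.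

What remains is where the step leads. The path ends with a reaction energy of -4.8 kcal/mol in electronic energy between the minima at the two ends of the path at ωB97M-V/def2-TZVP//B3LYP-D3(BJ)/def2-SVP in the gas phase. The same path also carries a reaction energy of -6.7 kcal/mol in electronic energy between the minima at the two ends of the path at B3LYP-D3(BJ)/def2-SVP in the gas phase. The calculation adds a reaction energy of -6.7 kcal/mol in electronic energy between the separate, relaxed molecules of the two sides at ωB97M-V/def2-TZVP//B3LYP-D3(BJ)/def2-SVP in the gas phase. As for the balance of the whole step, the blind forecast of -17.0 kcal/mol for the reaction energy in electronic energy between the separate, relaxed molecules of the two sides at ωB97M-V/def2-TZVP//B3LYP-D3(BJ)/def2-SVP in the gas phase came out 10.3 kcal/mol too low.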